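Let us begin at the reactant end of the path, with the molecule drawn on the left of this reaction: `C/[N:2]=[C:4](/[CH:6]=[O:9])[NH2:8]>>[O+:9]#[C-:6].C[N+:2]#[C-:4].[NH3:8]`. Read the left side with me. A methyl group stands on N2, N2 is joined to C4 by a double bond, and C4 carries two further groups: the amino group with N8, and the formyl group, whose carbon C6 bears the hydrogen H6 and a double bond to O9.

Now read the right side. You find three molecules: carbon monoxide, made of C6 and O9; methyl isocyanide, made of the methyl group, N2 and C4; and ammonia, which holds N8 and H6. So one molecule gives three. What must happen to get there? Go through it atom by atom. H6 starts on C6 and finishes on N8, so C6-H6 breaks and N8-H6 forms. You see that C6 and N8 are both neighbours of C4, so H6 crosses from one neighbour of C4 to the other. N8 parts from C4, so C4-N8 breaks. C6 parts from C4 as well, so C4-C6 breaks. That makes three bonds that break and one that forms. Meanwhile C4 stays with N2, C6 stays with O9, and each of these pairs is drawn with a double bond on the left and a triple bond on the right.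

What is open? Where on the path does the transition state lie? And do these bonds change together or one after the other? Before we walk the path, a word on the numbers. Unless something else is named, an energy here is an electronic energy at B3LYP-D3(BJ)/def2-SVP in the gas phase, and a barrier is counted from the minimum at the reactant end of the path. Bond orders are Wiberg bond orders in the IAO basis.

What do you watch on the way? Keep your eye on four bonds: the two at H6, which are C6-H6 and N8-H6, and the two on C4, which are C4-N8 and C4-C6. Here is where they stand at our opening point. At 1% of the stretch of the path in which the bonds change the electronic energy at B3LYP-D3(BJ)/def2-SVP in the gas phase is 23.1 kcal/mol above the minimum at the reactant end of the path, with N8-H6 at 2.16 Å (bond order 0.01), C4-N8 at 1.45 Å (1.00), C6-H6 at 1.11 Å (0.89), C4-C6 at 1.59 Å (0.91).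

Now go to the top of the path. Where does the transition state lie? The transition state lies at 27% of the stretch of the path in which the bonds change, and judged by how far the bond changes have come, the transition state is central. What do the four bonds look like at that place? At 27% of the stretch of the path in which the bonds change the electronic energy at B3LYP-D3(BJ)/def2-SVP in the gas phase is 74.4 kcal/mol above the minimum at the reactant end of the path, with N8-H6 at 1.16 Å (bond order 0.58), C4-N8 at 1.58 Å (0.81), C6-H6 at 1.67 Å (0.28), C4-C6 at 1.70 Å (0.81). And how high is the top? The climb comes out as a barrier of 74.4 kcal/mol in electronic energy above the minimum at the reactant end of the path at B3LYP-D3(BJ)/def2-SVP in the gas phase, and beside it stands a barrier of 74.9 kcal/mol in electronic energy above the minimum at the reactant end of the path at ωB97M-V/def2-TZVP//B3LYP-D3(BJ)/def2-SVP in the gas phase.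

Stay at the top for a moment and set the two bonds at H6 against C4-N8. At the transition state, C6-H6 is further along than C4-N8, and at the transition state, C4-N8 is less advanced than N8-H6. And against C4-C6? At the transition state, C6-H6 is further along than C4-C6, and at the transition state, N8-H6 is further along than C4-C6.

That brings us to the sequence over the whole path. Does the path divide into stages? The path runs in one stage. Do the two bonds at H6 move as a pair? Along the path C6-H6 and N8-H6 change together. And how do they stand against the bonds on C4? Along the path C6-H6 changes before C4-N8, and along the path C6-H6 changes before C4-C6.

Walk on past the transition state and look once more at the two bonds on C4, and at H6 on N8. At 75% of the stretch of the path in which the bonds change the electronic energy at B3LYP-D3(BJ)/def2-SVP in the gas phase is 52.4 kcal/mol above the minimum at the reactant end of the path, with N8-H6 at 1.02 Å (bond order 0.89), C4-N8 at 2.18 Å (0.23), C6-H6 at 2.21 Å (0.03), C4-C6 at 2.18 Å (0.30). The point at 75% of that stretch is not the path's end: its energy stands 27.9 kcal/mol above the minimum at the product end of the path. The calculation gives a reaction energy of 24.5 kcal/mol in electronic energy between the minima at the two ends of the path at B3LYP-D3(BJ)/def2-SVP in the gas phase. This step's reaction energy is better taken from ωB97M-V/def2-TZVP, which on the same geometries gives +13.1 kcal/mol.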